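`FC(F)(F)[C:9]#[N+:3][O-:1].C[C:5](C)=[CH:8]C=O>>C[C:5]1(C)[O:1][N:3]=[C:9](C(F)(F)F)[C@@H:8]1C=O`

`FC(F)(F)[C:9]#[N+:3][O-:1].CC(=O)O[CH:8]=[C:5](C)C>>CC(=O)O[C@@H:8]1[C:9](C(F)(F)F)=[N:3][O:1][C:5]1(C)C`

The two reactions shown share their class: either one, taken from left to right as drawn, is a 1,3-dipolar cycloaddition of a nitrile oxide to an alkene.

The formyl member and the acetoxy member differ in a single group, the one on C8: a formyl group in the formyl member, an acetoxy group in the acetoxy member. The left-hand side of each reaction holds two molecules. One is the same nitrile oxide in both, with a trifluoromethyl group on C9, a triple bond C9-N3, and formal charges of plus on N3 and minus on O1. The other is an alkene with the double bond C8-C5, where C5 bears two methyl groups and C8 bears a hydrogen and the varied group. The right-hand side holds one molecule, a ring of five atoms, O1, N3, C9, C8 and C5 in turn, free of formal charges. Two bonds stand there that the left-hand side lacks: C9-C8 and O1-C5. C8-C5 drops to a single bond, and C9-N3 is a double bond on the right-hand side. No bond is gone altogether. The changed group is attached directly to C8, an atom whose bonds change, on both sides. On the left-hand side it stands on one end of the alkene double bond; on the right-hand side it stands on the ring carbon that joins C9 and C5. The formyl group is attached through its carbon atom, the acetoxy group through an oxygen atom.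

The four reaction energies are electronic energies, computed for the gas phase; reactants and products keep the structures optimised at B3LYP-D3(BJ)/def2-SVP, at whichever level their energy is computed; which member has the lower, that is the more negative, reaction energy is said only for differences above 1.0 kcal/mol; a reaction energy is, for both members, the difference between the separate, relaxed molecules of the two sides, left-hand side subtracted from right-hand side.

For the reaction energy at B3LYP-D3(BJ)/def2-SVP the calculation returns -44.5 kcal/mol for the formyl member and -50.1 kcal/mol for the acetoxy member; the difference comes to 5.6 kcal/mol, and the lower value belongs to the acetoxy member.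

At B3LYP-D3(BJ)/def2-TZVP the formyl member shows a reaction energy of -40.6 kcal/mol, the acetoxy member one of -45.5 kcal/mol: the acetoxy member is lower in reaction energy by 4.9 kcal/mol.

Subtracting the formyl member's reaction energy from the acetoxy member's gives the energy of a formal exchange: the acetoxy member's reaction forwards, the formyl member's backwards.

The shifts from B3LYP-D3(BJ)/def2-SVP to B3LYP-D3(BJ)/def2-TZVP are +3.9 kcal/mol (the formyl member) and +4.6 kcal/mol (the acetoxy member): the difference goes from -5.6 kcal/mol to -4.9 kcal/mol, a change of 0.7 kcal/mol.

For 865 pairs from 961 reactions of the class, signs aside, the median is 4.4 kcal/mol for a reaction energy's shift and 0.5 kcal/mol for a difference's change, and 0.9 kcal/mol bounds the change in eight pairs out of ten; a lower member can be named at B3LYP-D3(BJ)/def2-SVP in 624 pairs: at B3LYP-D3(BJ)/def2-TZVP the same member is lower in 541, the other in none, and the call is too close in 83; this pair was itself counted.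

If a further pair from the class is to be judged, take the difference at B3LYP-D3(BJ)/def2-TZVP to be its value at B3LYP-D3(BJ)/def2-SVP: within 0.9 kcal/mol of that value eight times out of ten; the lower member stays the lower in 541 of 624 pairs that can be ranked; single reaction energies are shifted at least twice as much, 4.4 kcal/mol against 0.5 kcal/mol in the median; agreement between the two settings is counted; the accuracy of either level is a separate matter.

For this pair the rule is off by 0.7 kcal/mol, a miss within the 0.9 kcal/mol that covers eight pairs in ten; the ranking is the same both times: the acetoxy member lies lower at B3LYP-D3(BJ)/def2-SVP and at B3LYP-D3(BJ)/def2-TZVP.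

How often such an estimate holds was counted on some computed cases of the class; for further cases it may hold less often.

B3LYP-D3(BJ)/def2-TZVP puts the reaction energies too high: on the same geometries ωB97M-V/def2-TZVP gives -54.1 kcal/mol for the formyl member and -58.3 kcal/mol for the acetoxy member.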